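Look at the two diazo compounds on the board, `[N-:9]=[N+:2]=[CH:5]c1ccccc1` and `CN(C)C(=O)[CH:5]=[N+:2]=[N-:9]`. What sits on the diazo carbon C5? In the first it is a phenyl group, in the second a dimethylcarbamoyl group. Both meet the same alkyne, `[CH:8]#[C:4]COC(F)(F)F`, with the trifluoromethoxymethyl group on C4 and a hydrogen on C8.

Here is the phenyl reaction as drawn: `c1ccc([CH:5]=[N+:2]=[N-:9])cc1.FC(F)(F)OC[C:4]#[CH:8]>>FC(F)(F)OC[C:4]1=[CH:8][N:9]=[N:2][C@@H:5]1c1ccccc1`. You can see that two bonds form, C5-C4 and N9-C8, and a five-membered ring closes. The group you changed therefore stands directly on an atom that gains a bond.

What would you expect from the structures alone? The forecaster reasoned that the alkyne would be a plain, weakly electron-poor partner, and that the group on C5 would decide the barrier difference. The forecaster argued that the carbonyl of the dimethylcarbamoyl group would delocalize the negative charge on C5 and leave that carbon less nucleophilic. The forecaster assumed that donation from the diazo compound into the alkyne would govern the reaction, so this delocalization should raise the barrier. The forecaster pictured the phenyl group leaving C5 far more electron-rich and nucleophilic. The forecaster expected the phenyl member to have the lower barrier, and it guessed a size for the gap.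

The setting, unless another is named: electronic energy, ωB97M-V/def2-TZVP//B3LYP-D3(BJ)/def2-SVP, the gas phase, with a barrier measured from the separated molecules. Concerning the two barriers, the blind forecast that the phenyl member would have the lower barrier holds: the barrier in electronic energy above the separated molecules at ωB97M-V/def2-TZVP//B3LYP-D3(BJ)/def2-SVP in the gas phase for the phenyl member, 12.2 kcal/mol, is lower than that for the dimethylcarbamoyl member, 18.0 kcal/mol. The blind forecast of 4.0 kcal/mol for the gap by which the phenyl member would lie below the other, both barriers taken in electronic energy above the separated molecules at ωB97M-V/def2-TZVP//B3LYP-D3(BJ)/def2-SVP in the gas phase, came out 1.8 kcal/mol too small, which counts as a hit. Swap the phenyl group for the dimethylcarbamoyl group on C5 and the barrier in electronic energy above the separated molecules at ωB97M-V/def2-TZVP//B3LYP-D3(BJ)/def2-SVP in the gas phase of the dimethylcarbamoyl member lies 5.8 kcal/mol above that of the phenyl member.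

Now open up each transition state. The bond orders are of Wiberg's kind, in the IAO basis and the charges are IAO charges, at B3LYP-D3(BJ)/def2-SVP. The change sits on C5. The next bond to ask about is C5-C4. How long is it at the saddle point? C5-C4 at the transition state of the dimethylcarbamoyl member, 2.29 Å, is longer than that bond at the transition state of the phenyl member, 2.25 Å. And the bond at the other end of the diazo unit? N9-C8 at the transition state of the phenyl member, 2.26 Å, is longer than that bond at the transition state of the dimethylcarbamoyl member, 2.21 Å. How evenly do the two bonds change in the dimethylcarbamoyl member? C5-C4 and N9-C8 are about equally far along at the transition state of the dimethylcarbamoyl member. Where on the path do these structures stand? The transition state is early in both members.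

What about charge on the carbon that carries the group? The charge on C5 at the transition state of the phenyl member, -0.12 e, is more positive than that at the transition state of the dimethylcarbamoyl member, -0.18 e. Turn to the other reacting atoms, and the two members are about the same in the charge on N9, the charge on C4 and the charge on C8, all at the transition state.

Where does the step end? Each product holds a five-membered ring with a nitrogen-nitrogen double bond. The reaction energy in electronic energy between the separate, relaxed molecules of the two sides at ωB97M-V/def2-TZVP//B3LYP-D3(BJ)/def2-SVP in the gas phase for the dimethylcarbamoyl member, -54.5 kcal/mol, is higher than that for the phenyl member, -55.6 kcal/mol.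

And how do the two barriers look at the level of the geometries? The barrier in electronic energy above the separated molecules at B3LYP-D3(BJ)/def2-SVP in the gas phase for the dimethylcarbamoyl member, 11.1 kcal/mol, is higher than that for the phenyl member, 7.9 kcal/mol.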